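Student: Methane adds across this allenyl enamine in a single step; what do the bonds do along the way, and how high is the climb?

Start with what the drawings show. The acceptor is `C=[C:5]=[C:8](O)[C:3](N)=[CH2:9]`. C5 is the middle carbon of the allene unit, joined on one side to an unlabelled methylene end and on the other to C8. C8 carries the hydroxyl group and is linked to C3. C3 carries the amino group and is doubly bonded to the methylene carbon C9. The other partner is methane, `[CH4:1]`. In the product `C=[C:5](/[C:8](O)=[C:3](/N)[CH3:9])[CH3:1]` the methyl carbon sits on C5 and the former H1 sits on C9. Two bonds form, C1-C5 and C9-H1, and one breaks, C1-H1. Inside the acceptor, C8-C5 drops to a single bond, C8-C3 rises to a double bond, and C9-C3 drops to a single bond. The reacting atoms C1, H1, C9, C3, C8 and C5 make up a ring of six atoms at the transition state.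

What would one expect from these structures alone? The forecaster reasoned that methane offers a strong, unpolarised bond to hydrogen with nothing next to it to help, so the barrier should be very high. It reasoned that the amino group on C3 pushes electron density toward C9, so that C9 should pick up H1 in a proton-like way. The forecaster pictured C5 as the end that would accept the methyl fragment. From this polarity the forecaster expected the hydrogen transfer to be the leading motion, with C1-H1 changing before C1-C5. The forecaster argued that methane must be strongly deformed, so the transition state should lie late. It also expected the new carbon-carbon bond to be completed in a second stage behind the saddle point.

Now to the calculation, with two conventions set down beforehand. For the energies, energies are given in electronic energy at B3LYP-D3(BJ)/def2-SVP in the gas phase, unless something else is named, and a barrier is counted from the complex of the two partners. For the bonds, by bond order is meant the Wiberg bond order in the IAO basis, by charge the IAO charge.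

Walk the path from the reactant end and look at where H1 stands between its two carbons and how distant the methyl carbon is from C5: at 26% of the stretch of the path in which the bonds change the electronic energy at B3LYP-D3(BJ)/def2-SVP in the gas phase is 43.7 kcal/mol above the complex of the two partners, with C9-H1 at 1.59 Å (bond order 0.22), C1-C5 at 2.40 Å (0.14), C1-H1 at 1.22 Å (0.72). The top of the profile is a barrier in electronic energy above the complex of the two partners at B3LYP-D3(BJ)/def2-SVP in the gas phase that comes to 51.6 kcal/mol. On the same geometries, the second level yields a barrier in electronic energy above the complex of the two partners at ωB97M-V/def2-TZVP//B3LYP-D3(BJ)/def2-SVP in the gas phase that comes to 58.5 kcal/mol. As to the height, the blind forecast of 60.0 kcal/mol for the barrier in electronic energy above the complex of the two partners at B3LYP-D3(BJ)/def2-SVP in the gas phase lies 8.4 kcal/mol over the calculated value.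

Where on the path does that top sit? The transition state lies at 36% of the stretch of the path in which the bonds change. The blind forecast that the transition state would be late does not hold: judged by how far the bond changes have come, the transition state is central.

Next, look at the product end of the stretch, again at H1 and at the carbon-carbon contact: at 100% of the stretch of the path in which the bonds change the electronic energy at B3LYP-D3(BJ)/def2-SVP in the gas phase is 5.9 kcal/mol above the complex of the two partners, with C9-H1 at 1.08 Å (bond order 0.92), C1-C5 at 1.88 Å (0.91), C1-H1 at 2.03 Å (0.02).

Do the bonds change one after the other? Concerning the sequence, the blind forecast that C1-H1 would change before C1-C5 along the path has the numbers leaning in its favour: they put C1-H1 ahead, though not by enough on every measure for a firm call. On the course of the path as a whole, the forecast that the path would run in two stages does not hold: the path runs in one stage.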